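What strikes a reader of the bare structures at once is a trivalent boron atom on the end of an allyl chain: `C[B:5](C)[CH2:6]/[CH:9]=[CH:7]/c1ccc(F)cc1>>C[B:5](C)[C@H:7](c1ccc(F)cc1)[CH:9]=[CH2:6]`. The step drawn here, read from left to right, is a 1,3-borotropic shift of an allylboron compound. On the left, B5 carries two methyl groups and C6, C6 is joined to C9, the double bond runs from C9 to C7, and C7 bears the para-fluorophenyl ring. On the right, B5 and its two methyl groups sit on C7, which still bears the ring, and C9 and C6 form a terminal vinyl group. B5-C7 forms and B5-C6 breaks, while C6-C9 rises to a double bond and C9-C7 drops to a single bond.

The forecaster pictured one concerted movement in which the empty orbital on boron reaches over the allyl fragment. It reasoned that boron would engage C7 while the bond to C6 stretched. The forecaster pictured boron bridging C6 and C7 above the allyl plane. From the structures one would expect the vacant orbital to make this bridging inexpensive. The two methyl groups on boron should be small enough to leave it unhindered. The forecaster then turned to the substituents. It reasoned that the reactant would benefit from conjugation between the double bond and the fluorinated ring. The forecaster argued that the product would give this up, with an isolated vinyl group and the ring on a saturated benzylic carbon. Loss of that conjugation should make the step uphill and should add somewhat to the barrier. The benzylic position of C7 might compensate in part, since positive character developing there should be stabilised by the ring. The forecaster judged the para fluorine to be roughly neutral in its net effect. It concluded that the sacrificed conjugation would leave the barrier somewhat raised. An uphill step should push the transition state toward the product side, so the forecaster expected a late saddle point. Both boron-carbon distances at that point should be stretched beyond a normal single bond. The breaking bond to C6 should be a little longer than the forming bond to C7.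

The calculation comes next. In what follows, the level is B3LYP-D3(BJ)/def2-TZVP//B3LYP-D3(BJ)/def2-SVP in the gas phase and the energies are given in electronic energy with zero-point energy, unless something else is named; a barrier is counted from the minimum at the reactant end of the path. The path has a single stage. The saddle point on this path has a single imaginary frequency of 277i cm-1. For the climb to it, the calculation gives an 18.6 kcal/mol barrier in electronic energy with zero-point energy above the minimum at the reactant end of the path at B3LYP-D3(BJ)/def2-TZVP//B3LYP-D3(BJ)/def2-SVP in the gas phase. The blind forecast of 16.0 kcal/mol for the barrier in electronic energy with zero-point energy above the minimum at the reactant end of the path at B3LYP-D3(BJ)/def2-TZVP//B3LYP-D3(BJ)/def2-SVP in the gas phase came out 2.6 kcal/mol too low. The step as a whole comes with a reaction energy in electronic energy with zero-point energy between the minima at the two ends of the path at B3LYP-D3(BJ)/def2-TZVP//B3LYP-D3(BJ)/def2-SVP in the gas phase that comes to 5.4 kcal/mol.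

Now the geometry of the two bonds to boron. The breaking bond starts with a B5-C6 distance of 1.59 Å at the reactant end of the path, and the optimised saddle point has a B5-C6 distance of 1.97 Å at the transition state. The forecast of 2.20 Å for B5-C6 came out 0.23 Å too long. The forming bond ends with a B5-C7 distance of 1.60 Å at the product end of the path; the optimised saddle point has a B5-C7 distance of 1.76 Å at the transition state. The forecast of 2.05 Å for B5-C7 came out 0.29 Å too long. B5-C6 at the transition state, 1.97 Å, is longer than B5-C7, 1.76 Å. In the motion across the saddle point, of the stretching of the two forming and breaking bonds in the imaginary mode, B5-C6 makes up 79%, and of the stretching of the two forming and breaking bonds in the imaginary mode, B5-C7 makes up 21%.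

Electronic structure adds a further view of the same point. Here the charges are IAO charges and the bond orders are of Wiberg's kind, in the IAO basis, at B3LYP-D3(BJ)/def2-SVP. The saddle point shows B5-C7 with a bond order of 0.63 at the transition state and B5-C6 with a bond order of 0.47. Along the allyl carbons it shows C6-C9 with a bond order of 1.39 and C9-C7 with a bond order of 1.15. Around boron the charges run from B5 with a charge of 0.35 e at the reactant end of the path to B5 with a charge of 0.21 e at the transition state. The carbon that boron leaves stands at C6 with a charge of -0.38 e at the reactant end of the path and then at C6 with a charge of -0.29 e at the transition state.

How far has the step come at the saddle point? B5-C7 has covered 67% of the way to its product bond order, and B5-C6 has covered 54% of the way to its product bond order. The two forming and breaking bonds have made 61% of their change in bond order on average, with a synchronicity of 0.89 at the transition state. The blind forecast that the transition state would be late holds: the saddle point is late.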